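Question: what happens, bond by bond, when `CC(C)(C)[c:7]1[n:5][s:8][c:9](=O)[o:4]1` comes apart into `CC(C)(C)C#[N+][S-]` and `O=C=O`?

Two bonds have to be broken, C7-O4 and S8-C9, and the drawn structures show no bond forming between atoms that start apart. The labelled reaction is `CC(C)(C)[c:7]1[n:5][s:8][c:9](=O)[o:4]1>>CC(C)(C)[C:7]#[N+:5][S-:8].O=[C:9]=[O:4]`. The ring has five atoms, C7, N5, S8, C9 and O4. O4 is bonded to C7 and to C9, while S8 is bonded to N5 and to C9. C7 carries the tert-butyl group, and C9 carries a carbonyl oxygen. Once both bonds are broken, carbon dioxide takes away C9, O4 and that carbonyl oxygen. What remains is the chain of C7, N5 and S8, with the tert-butyl group still on C7.

Two further bonds stay intact and change their order. C9-O4 rises to a double bond in carbon dioxide. C7-N5 is drawn as a triple bond in the chain, which carries a positive formal charge on N5 and a negative one on S8.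

This leaves four questions. How high is the barrier? Where on the path does the transition state lie? Do C7-O4 and S8-C9 change together or one after the other? How many stages does the path have?

What follows is electronic energy at B3LYP-D3(BJ)/def2-SVP in the gas phase wherever nothing else is named, with each barrier counted from the minimum at the reactant end of the path. The bond orders are of Wiberg's kind, in the IAO basis.

Begin with the ring itself and the two bonds that have to go: 1% into the stretch of the path in which the bonds change, the electronic energy at B3LYP-D3(BJ)/def2-SVP in the gas phase stands at 4.8 kcal/mol above the minimum at the reactant end of the path; C7-O4 is 1.45 Å long (bond order 0.96), S8-C9 is 1.84 Å long (0.99).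

The next place to look is the top of the climb, the point that carries the whole question of height. The calculation finds a barrier in electronic energy above the minimum at the reactant end of the path at B3LYP-D3(BJ)/def2-SVP in the gas phase that comes to 32.1 kcal/mol. Beside it stands a barrier in electronic energy above the minimum at the reactant end of the path at ωB97M-V/def2-TZVP//B3LYP-D3(BJ)/def2-SVP in the gas phase that comes to 38.3 kcal/mol.

Where does this summit stand on the way from ring to fragments? The transition state comes at 47% of the stretch of the path in which the bonds change. Judged by how far the bond changes have come, the transition state is late.

Now set the two breaking bonds against each other. Along the path C7-O4 changes before S8-C9. The carbon-oxygen bond has its own mark on the path: C7-O4 reaches half of its change at 30% of the stretch of the path in which the bonds change. The sulfur-carbon bond has its mark too: S8-C9 reaches half of its change at 48% of that stretch.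

How many stages are there between the two ends? The path runs in one stage.

Then look at the product end of the stretch, at the same two bonds between the departing carbon dioxide and the chain: 97% into the stretch of the path in which the bonds change, the electronic energy at B3LYP-D3(BJ)/def2-SVP in the gas phase stands at 18.5 kcal/mol above the minimum at the reactant end of the path; C7-O4 is 2.52 Å long (bond order 0.02), S8-C9 is 2.69 Å long (0.12).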